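`COCc1ccc([C:8]#[N+:1][S-:5])cc1.Cl[C:3]#[CH:4]>>COCc1ccc(-[c:8]2[n:1][s:5][c:3](Cl)[cH:4]2)cc1`

`O=C(c1ccc([C:8]#[N+:1][S-:5])cc1)C(F)(F)F.Cl[C:3]#[CH:4]>>O=C(c1ccc(-[c:8]2[n:1][s:5][c:3](Cl)[cH:4]2)cc1)C(F)(F)F`

The pair shown is made of two reactions of a single class: from left to right as drawn, a 1,3-dipolar cycloaddition of a nitrile sulfide to an alkyne each time.

Both reactions start from the same alkyne, with chlorine on C3 and hydrogen on C4, and both carry the same three-atom unit of C8, N1 and S5 on a benzene ring, attached through C8. The left-hand side of each reaction holds two separate molecules: that alkyne and the nitrile sulfide, in which C8 is triple-bonded to N1, N1 bears a formal positive charge and S5 a formal negative charge. The right-hand side of each holds one molecule, built on a five-membered ring of C8, N1, S5, C3 and C4. Two bonds form, the same in both members: C8-C4 and S5-C3. They close the ring. Neither reaction separates any pair of atoms bonded on the left-hand side. The triple bonds drawn between C8 and N1 and between C4 and C3 are gone, those atom pairs now being ring bonds, and the right-hand side carries no formal charges. The changed group is the para substituent of the benzene ring: in the methoxymethyl member, a methylene carbon bonded to the ring and to an oxygen bearing a methyl group; in the trifluoroacetyl member, a carbonyl carbon bonded to the ring and to a trifluoromethyl group. On both sides of each reaction this group stands further off, at the ring carbon opposite the one that bears C8, with the benzene ring between the group and C8.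

Which member has the lower, that is the more negative, reaction energy is said only for differences above 1.0 kcal/mol; either member's reaction energy is a difference between the separate, relaxed molecules of the two sides: right-hand side less left-hand side; in the solvent model no structure is relaxed again: reactants and products stand as optimised in the gas phase; neither the kind of energy nor the level changes: each number is an electronic reaction energy at B3LYP-D3(BJ)/def2-SVP.

In the gas phase, -83.9 kcal/mol is computed as the reaction energy of the methoxymethyl member, -85.2 kcal/mol as that of the trifluoroacetyl member; the difference comes to 1.3 kcal/mol, and the lower value belongs to the trifluoroacetyl member.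

In a conductor-like polarizable continuum model of acetonitrile the methoxymethyl member shows a reaction energy of -80.4 kcal/mol, the trifluoroacetyl member one of -82.5 kcal/mol, so that the trifluoroacetyl member lies 2.1 kcal/mol lower.

The difference, the trifluoroacetyl member's reaction energy less the methoxymethyl member's, is itself a reaction energy: that of a formal exchange, the trifluoroacetyl member's reaction run forwards and the methoxymethyl member's run backwards.

On going from the gas phase to the conductor-like model of acetonitrile the reaction energy of the methoxymethyl member shifts by +3.5 kcal/mol, the one of the trifluoroacetyl member by +2.7 kcal/mol: the difference goes from -1.3 kcal/mol to -2.1 kcal/mol, a change of 0.8 kcal/mol.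

Within the class (363 counted pairs from 281 reactions), a pair's difference changes by a median of 0.4 kcal/mol, against 3.5 kcal/mol for a reaction energy alone, both as sizes; in eight pairs out of ten the change is 1.0 kcal/mol or less; 186 pairs can be ranked in the gas phase, and in the conductor-like model of acetonitrile the ranking is unchanged in 168, reversed in 6 and lost, as too close, in 12; this pair was itself counted.

On a further pair from this class, the difference in the gas phase serves as the estimate in the conductor-like model of acetonitrile, to within 1.0 kcal/mol eight times out of ten; the lower member stays the lower in 168 of 186 pairs that can be ranked; one reaction energy alone shifts by 3.5 kcal/mol in the median, at least double the 0.4 kcal/mol of a difference; whether the continuum model is right in itself, these counts do not say.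

This pair: a change of 0.8 kcal/mol in the difference, within the 1.0 kcal/mol that covers eight pairs in ten; and the trifluoroacetyl member keeps the lower reaction energy from the gas phase to the conductor-like model of acetonitrile.

How often such an estimate holds was counted on some computed cases of the class; for further cases it may hold less often.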